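`CC(C)(C)[S@:1](=[O:4])[S:7][CH2:3]c1cccc(Cl)c1`

Let us see what sits around the reacting atoms. S1 carries a tert-butyl group and the oxygen O4, and it is bonded to the second sulfur, S7. S7 is bonded to C3, a benzylic carbon that holds H3 and an aryl ring with a chlorine in the meta position. We put the reaction on the board: `CC(C)(C)[S@:1](=[O:4])[S:7][CH2:3]c1cccc(Cl)c1>>CC(C)(C)[S:1][OH:4].Clc1cccc([CH:3]=[S:7])c1`. As drawn, from left to right, this step is a syn elimination of a thiosulfinate over five centres, giving a thiocarbonyl compound and a sulfenic acid. Reading the drawing, H3-O4 forms, and H3-C3 and S7-S1 break. The reacting atoms make a ring of five atoms at the transition state. C3-S7 rises to a double bond, and S1-O4 drops to a single bond.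

What would a chemist make of this with no computer at hand? The forecaster pictured O4 as an internal base pulling H3 off C3. The forecaster argued that the weak S7-S1 bond should cost less to break. The forecaster expected the benzylic position to spread the charge developing at C3 into the chlorinated ring. Both features should bring the barrier down. The forecaster judged the new oxygen-hydrogen bond and the new carbon-sulfur pi bond to be weak ones. It reasoned that the thiocarbonyl compound and the sulfenic acid would be high in energy, so the step should end uphill.

So how high is the pass? The level is ωB97M-V/def2-TZVP//B3LYP-D3(BJ)/def2-SVP in the gas phase, the energies are given in electronic energy and a barrier is counted from the reactant at its lowest located minimum, unless something else is named. The calculation puts the saddle point at a 24.1 kcal/mol barrier in electronic energy above the reactant at its lowest located minimum at ωB97M-V/def2-TZVP//B3LYP-D3(BJ)/def2-SVP in the gas phase. The blind forecast of 29.0 kcal/mol for the barrier in electronic energy above the reactant at its lowest located minimum at ωB97M-V/def2-TZVP//B3LYP-D3(BJ)/def2-SVP in the gas phase proved 4.9 kcal/mol too high.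

What happens to that number if we keep the structures and change the method? One set of structures, the saddle point and the minima on both sides as optimised at B3LYP-D3(BJ)/def2-SVP, gives a barrier in electronic energy above the reactant at its lowest located minimum in the gas phase of 14.8 kcal/mol at B3LYP-D3(BJ)/def2-SVP, 18.2 kcal/mol at B3LYP/6-31G(d), 19.3 kcal/mol at M06-2X/6-31G(d), 20.4 kcal/mol at ωB97X-D/6-311+G(d,p) and 24.1 kcal/mol at ωB97M-V/def2-TZVP. We go through the board line by line. On the first line, going from B3LYP-D3(BJ)/def2-SVP to B3LYP/6-31G(d)//B3LYP-D3(BJ)/def2-SVP, in electronic energy in the gas phase, raises the barrier, counted from the reactant at its lowest located minimum, by 3.4 kcal/mol. On the next line, going from B3LYP-D3(BJ)/def2-SVP to M06-2X/6-31G(d)//B3LYP-D3(BJ)/def2-SVP, in electronic energy in the gas phase, raises the barrier, counted from the reactant at its lowest located minimum, by 4.5 kcal/mol. And on the line after that, going from B3LYP-D3(BJ)/def2-SVP to ωB97X-D/6-311+G(d,p)//B3LYP-D3(BJ)/def2-SVP, in electronic energy in the gas phase, raises the barrier, counted from the reactant at its lowest located minimum, by 5.6 kcal/mol.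

Last, we surround the molecule with a continuum. At B3LYP-D3(BJ)/def2-SVP, in electronic energy, a conductor-like polarizable continuum model of acetonitrile in place of the gas phase moves the barrier, counted from the reactant at its lowest located minimum, by 0.9 kcal/mol: the two values count as about the same. With the other model of that solvent, at B3LYP-D3(BJ)/def2-SVP, in electronic energy, the SMD (solvation model based on density) continuum model of acetonitrile in place of the gas phase moves the barrier, counted from the reactant at its lowest located minimum, by 0.4 kcal/mol: the two values count as about the same. Changing the solvent, at B3LYP-D3(BJ)/def2-SVP, in electronic energy, a conductor-like polarizable continuum model of toluene in place of the gas phase moves the barrier, counted from the reactant at its lowest located minimum, by 0.4 kcal/mol: the two values count as about the same. And with its partner model, at B3LYP-D3(BJ)/def2-SVP, in electronic energy, the SMD (solvation model based on density) continuum model of toluene in place of the gas phase moves the barrier, counted from the reactant at its lowest located minimum, by 0.0 kcal/mol: the two values count as about the same.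

Now, where does the step lead? The path ends with a 15.2 kcal/mol reaction energy in electronic energy between the minima at the two ends of the path at ωB97M-V/def2-TZVP//B3LYP-D3(BJ)/def2-SVP in the gas phase. The same path shows a 5.5 kcal/mol reaction energy in electronic energy between the minima at the two ends of the path at B3LYP-D3(BJ)/def2-SVP in the gas phase. The step closes on an 18.6 kcal/mol reaction energy in electronic energy between the separate, relaxed molecules of the two sides at ωB97M-V/def2-TZVP//B3LYP-D3(BJ)/def2-SVP in the gas phase. The blind forecast of 14.0 kcal/mol for the reaction energy in electronic energy between the separate, relaxed molecules of the two sides at ωB97M-V/def2-TZVP//B3LYP-D3(BJ)/def2-SVP in the gas phase proved 4.6 kcal/mol too low.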